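The bonds to be made and broken are read off the reaction as drawn: `CC[N:8]=[N+:3]=[N-:5].C/[CH:4]=[CH:7]/[N+](=O)[O-]>>CC[N:8]1[N:3]=[N:5][C@@H:4](C)[C@@H:7]1[N+](=O)[O-]`. The step drawn here, read from left to right, is a 1,3-dipolar cycloaddition of an azide to an alkene. N8-C7 is one new bond, running from the nitrogen that bears the ethyl group to the alkene carbon that bears the nitro group. N5-C4 is the other, running from the terminal nitrogen of the azide to the alkene carbon that bears the methyl group. On the left stands ethyl azide, a chain of three nitrogens, N8, N3 and N5, with a formal positive charge on N3 and a formal negative charge on N5. Its partner is a nitroalkene, drawn trans, with one hydrogen on each of C7 and C4. N8-N3 drops to a single bond. C7-C4 drops to a single bond. On the right stands one molecule, a triazoline, whose five-membered ring contains all five of these atoms and has its one double bond between N3 and N5. The formal charges drawn on N3 and N5 are absent from it. C4 and C7 are each drawn as a stereocentre, and each keeps its hydrogen. The comparison is of electronic energies in the gas phase; both levels are run on one set of geometries, from B3LYP-D3(BJ)/def2-SVP; each reaction energy is taken between the separate, relaxed molecules of the two sides. From B3LYP/def2-SVP to B3LYP-D3(BJ)/def2-SVP this step's reaction energy goes from -22.1 kcal/mol to -29.1 kcal/mol: a shift of -7.0 kcal/mol. In this class, with 636 steps counted, the same change of level shifts the reaction energy by -7.5 kcal/mol in the median, by -9.2 kcal/mol to -6.0 kcal/mol in eight of ten; this step is among those counted and lies inside that span. For a further step of this class, its reaction energy at B3LYP/def2-SVP less 7.5 kcal/mol stands for the one at B3LYP-D3(BJ)/def2-SVP; the margin is 1.7 kcal/mol, as far as that span reaches from the median; it is the shift's spread that the margin measures: how near either level comes to the true value is another matter. For this step the rule yields -22.1 kcal/mol less 7.5 kcal/mol, that is -29.6 kcal/mol; the calculation at B3LYP-D3(BJ)/def2-SVP has -29.1 kcal/mol, a gap of 0.5 kcal/mol, inside the margin.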